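The question is how the step `C/[C:6](=[CH:10]/[CH-:1][N+:3](c1ccccc1Cl)=[CH2:4])[CH3:9]>>C[C:6](/[CH:10]=[CH:1]\[N:3](c1ccccc1Cl)[CH3:4])=[CH2:9]` runs along its computed path, from the reactant end to the product end: where its transition state lies and how high its barrier is.

The bond H9-C4 forms and the bond H9-C9 breaks. Both of these bonds involve H9, so one hydrogen atom passes from one carbon to another. In the reactant, H9 stands on C9, a methyl carbon bonded to C6. C6 also carries another methyl group and is joined by a double bond to C10. C10 is bonded to C1, which bears the formal negative charge. C1 is bonded to N3, which bears the formal positive charge and a benzene ring with a chlorine atom beside the point of attachment. N3 is joined by a double bond to C4, the methylene carbon that takes up H9. Read along the chain, the atoms run C9, C6, C10, C1, N3, C4, so H9 leaves one end of this chain of six heavy atoms and arrives at the other.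

The drawn product bears no formal charge. There, C4 is a methyl carbon on N3 and C9 is a methylene end on C6. In the drawing, C9-C6 rises to a double bond and C10-C1 rises to a double bond, and C6-C10 drops to a single bond and N3-C4 drops to a single bond.

As drawn, from left to right, this step is a [1,6] shift of hydrogen from a methyl group, cis to the dipole on the far carbon of the vinyl group, to the methylene end of a vinyl azomethine ylide, giving an N-methyl-1-aminodiene.

What remains open is how the energy runs along this path. Unless the sentence names something else, read every energy as electronic energy at B3LYP-D3(BJ)/def2-SVP in the gas phase and every barrier as measured from the minimum at the reactant end of the path. Here by bond order is meant the Wiberg bond order in the IAO basis, by charge the IAO charge.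

The atom to watch is H9, between C9 and C4. Once 3% of the stretch of the path in which the bonds change lies behind, the electronic energy at B3LYP-D3(BJ)/def2-SVP in the gas phase has come to 1.0 kcal/mol above the minimum at the reactant end of the path; H9-C4 measures 1.97 Å (bond order 0.10), H9-C9 measures 1.13 Å (0.84).

Where does the transition state lie? The transition state is reached at 42% of the stretch of the path in which the bonds change.

Is that early or late? Early or late is judged here by the bond orders: on average the two forming and breaking bonds have come 31% of their way at the transition state (early under 40%, late over 60%), which makes it early; the place on the way, in per cent of the stretch, is a second measure.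

How high is the barrier? The calculation gives a barrier of 2.9 kcal/mol above the minimum at the reactant end of the path, in electronic energy at B3LYP-D3(BJ)/def2-SVP in the gas phase. Right beside it comes a barrier of 6.2 kcal/mol above the minimum at the reactant end of the path, in electronic energy at ωB97M-V/def2-TZVP//B3LYP-D3(BJ)/def2-SVP in the gas phase.

The path runs in one stage.

The next point to read again has H9 between C9 and C4. Once 51% of the stretch of the path in which the bonds change lies behind, the electronic energy at B3LYP-D3(BJ)/def2-SVP in the gas phase has come to 1.9 kcal/mol above the minimum at the reactant end of the path; H9-C4 measures 1.43 Å (bond order 0.47), H9-C9 measures 1.36 Å (0.46).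

From the point at 51% of that stretch the energy has 27.1 kcal/mol yet to fall to the minimum at the product end of the path. The step has a reaction energy that comes to -25.2 kcal/mol between the minima at the two ends of the path, in electronic energy at B3LYP-D3(BJ)/def2-SVP in the gas phase.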